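What can be worked out from the drawing alone for this step, and how does it compare with the calculation: `COC(=O)[C:9]1=[C:2](c2cccc(C#N)c2)[N:7](C)[C:3](=[O:4])[C:10]1=[O:8]>>COC(=O)[C:9](/[C:2](c1cccc(C#N)c1)=[N:7]/C)=[C:10]=[O:8].[C-:3]#[O+:4]`?

The forecaster thought at the sight of these structures that the two ring bonds at C3 would be unequal. As drawn, from left to right, this step is a loss of carbon monoxide from a pyrrole-2,3-dione to an imidoylketene.

Let us read the drawing slowly, because everything starts there. On the left, N7, C2, C9, C10 and C3 make up a ring of five atoms. C3 bears O4 and C10 bears O8. N7 bears a methyl group, C2 bears an aryl ring with a cyano group, and C9 bears the ester group. On the right, C3 and O4 stand alone as carbon monoxide. N7-C3 and C3-C10 break, so the ring opens into a chain. N7-C2 rises to a double bond, C10-C9 rises to a double bond, C3-O4 rises to a triple bond, and C9-C2 drops to a single bond.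

Now follow the reasoning from those structures. In the forecaster's view, C3-C10 would be a weak link between two adjacent carbonyl carbons. It reasoned that O8 would assist this cleavage by becoming a ketene oxygen. The forecaster argued that N7-C3 would resist stretching because nitrogen would donate its lone pair into the carbonyl as in an amide. It expected a transition state with the carbon-carbon bond far along toward cleavage and the nitrogen-carbon bond only modestly elongated. The forecaster judged that the lost amide donation and the opening of the ring should fix the height of the barrier. It pictured the chain partway between ring and open ketene, and it concluded that the transition state would be central.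

Now we can turn to the calculation, one question at a time. How long do the two bonds become? Take the nitrogen side of C3 to begin with. The optimised geometry has N7-C3 measuring 1.40 Å at the reactant end of the path. Then comes N7-C3 measuring 2.11 Å at the transition state, and the forecast of 1.65 Å for N7-C3 was 0.46 Å too short.

On the carbon side, the path opens with C3-C10 measuring 1.56 Å at the reactant end of the path. Next stands C3-C10 measuring 2.26 Å at the transition state. The forecast of 2.10 Å for C3-C10 was 0.16 Å too short.

Lengths are one way of following a bond, and there is a second way. For that second way, bond orders are Wiberg bond orders in the IAO basis and charges are IAO charges, at B3LYP-D3(BJ)/def2-SVP. The two breaking bonds carry a bond order of 0.30 for N7-C3 at the transition state and a bond order of 0.25 for C3-C10. Along the chain, the calculation has a bond order of 1.72 for N7-C2, a bond order of 1.09 for C9-C2 and a bond order of 1.42 for C10-C9. At the two carbon-oxygen links stand a bond order of 2.34 for C3-O4 and a bond order of 2.04 for C10-O8.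

What does the motion across the top of the path look like? The structure there has a single imaginary frequency of 208i cm-1. Of the stretching of the two breaking bonds in the imaginary mode, N7-C3 makes up 39%; of the stretching of the two breaking bonds in the imaginary mode, C3-C10 makes up 61%.

And the charges? Compare each atom with itself along the path. For C3 the calculation has 0.38 e on C3 at the reactant end of the path, then 0.18 e on C3 at the transition state. N7 carries -0.15 e on N7 at the reactant end of the path, then -0.22 e on N7 at the transition state. C10 carries 0.31 e on C10 at the reactant end of the path, then 0.46 e on C10 at the transition state.

How far along the path does the top lie? Along the path the bonds change in one stage. N7-C3 has covered 73% of the way to its product bond order at the transition state, and C3-C10 has covered 72% of the way to its product bond order. The two breaking bonds have made 73% of their change in bond order on average. The same structure has a synchronicity of 0.99 at the transition state. As to where the saddle point sits, the blind forecast that the transition state would be central does not hold: the saddle point is late.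

That leaves the energies, which we have kept for the end on purpose. Energies are given in free energy (low modes after Grimme, 1 M) at ωB97M-V/def2-TZVP//B3LYP-D3(BJ)/def2-SVP in the gas phase, unless something else is named, and a barrier is counted from the reactant at its lowest located minimum. For the whole step, the calculation has a reaction energy of 13.4 kcal/mol in free energy (low modes after Grimme, 1 M) between the separate, relaxed molecules of the two sides at ωB97M-V/def2-TZVP//B3LYP-D3(BJ)/def2-SVP in the gas phase.

What does a surrounding medium do to the barrier? In the calculation, going from the gas phase to the SMD (solvation model based on density) continuum model of toluene at B3LYP-D3(BJ)/def2-SVP, in electronic energy, raises the barrier, counted from the reactant at its lowest located minimum, by 4.5 kcal/mol. For the second medium, going from the gas phase to the SMD (solvation model based on density) continuum model of acetonitrile at B3LYP-D3(BJ)/def2-SVP, in electronic energy, raises the barrier, counted from the reactant at its lowest located minimum, by 7.1 kcal/mol.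

Finally, how high is the climb itself? Keeping the structures of the saddle point and of the minima on both sides as B3LYP-D3(BJ)/def2-SVP gave them, the barrier in free energy (low modes after Grimme, 1 M) above the reactant at its lowest located minimum in the gas phase is 40.9 kcal/mol at B3LYP-D3(BJ)/def2-SVP, 39.2 kcal/mol at B3LYP/6-31G(d), 48.5 kcal/mol at PBE0-D3(BJ)/def2-SVP, 42.0 kcal/mol at ωB97X-D/6-311+G(d,p) and 37.9 kcal/mol at ωB97M-V/def2-TZVP. The blind forecast of 36.0 kcal/mol for the barrier in free energy (low modes after Grimme, 1 M) above the reactant at its lowest located minimum at ωB97M-V/def2-TZVP//B3LYP-D3(BJ)/def2-SVP in the gas phase was 1.9 kcal/mol too low, which counts as a hit.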